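`CO[C:6]1=[C:4](C)[O:8][C:10](=[O:5])[C:3]1=[O:9]`

The reactant is a five-membered ring of C6, C4, O8, C10 and C3. C6 carries a methoxy group and C4 a methyl group, and these two carbons are joined by the ring's carbon-carbon double bond. O8 is the ring oxygen, bonded to C4 and to C10. C10 and C3 are bonded to each other, and each bears a carbonyl oxygen: O5 on C10, O9 on C3.

The step as drawn runs `CO[C:6]1=[C:4](C)[O:8][C:10](=[O:5])[C:3]1=[O:9]>>CO[C:6]([C:4](C)=[O:8])=[C:3]=[O:9].[C-:10]#[O+:5]`. The step drawn here, read from left to right, is a loss of carbon monoxide from a furan-2,3-dione to an alpha-oxoketene.

Reading the two sides against each other, O8-C10 and C10-C3 break, which takes C10 and O5 out of the ring as a separate molecule, and C10-O5 rises to a triple bond. O8-C4 rises to a double bond, C6-C4 drops to a single bond and C3-C6 rises to a double bond. In the open chain, C6 keeps its methoxy group, C4 keeps its methyl group, and C3 stays bonded to O9.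

The saddle point and the minima on both sides were optimised at B3LYP-D3(BJ)/def2-SVP in the gas phase, and every other level here is a single point on those structures. How much does the energy of this step depend on the level? An energy needs its convention. Unless something else is named, an energy here is an electronic energy at B3LYP-D3(BJ)/def2-SVP in the gas phase, and a barrier is counted from the reactant at its lowest located minimum.

What does each change of level do to the barrier? Begin with a change of basis set alone. In electronic energy in the gas phase, the change from B3LYP-D3(BJ)/def2-SVP to B3LYP-D3(BJ)/def2-TZVP//B3LYP-D3(BJ)/def2-SVP lowers the barrier, counted from the reactant at its lowest located minimum, by 4.1 kcal/mol. Now comes a change of functional and basis set at once. In electronic energy in the gas phase, the change from B3LYP-D3(BJ)/def2-SVP to M06-2X/def2-TZVP//B3LYP-D3(BJ)/def2-SVP moves the barrier, counted from the reactant at its lowest located minimum, by 0.0 kcal/mol, which counts as about the same. Another change of both kinds is next. In electronic energy in the gas phase, the change from B3LYP-D3(BJ)/def2-SVP to ωB97M-V/def2-TZVP//B3LYP-D3(BJ)/def2-SVP lowers the barrier, counted from the reactant at its lowest located minimum, by 1.2 kcal/mol. A further change of both kinds brings in a basis set of another family. In electronic energy in the gas phase, the change from B3LYP-D3(BJ)/def2-SVP to ωB97X-D/6-311+G(d,p)//B3LYP-D3(BJ)/def2-SVP moves the barrier, counted from the reactant at its lowest located minimum, by 0.2 kcal/mol, which counts as about the same. The remaining change is one of functional alone, with the basis set kept. In electronic energy in the gas phase, the change from B3LYP-D3(BJ)/def2-SVP to ωB97X-D/def2-SVP//B3LYP-D3(BJ)/def2-SVP raises the barrier, counted from the reactant at its lowest located minimum, by 5.1 kcal/mol.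

How high is the barrier at each level, taken in the same sequence? With the saddle point and the minima on both sides kept as optimised at B3LYP-D3(BJ)/def2-SVP, the barrier in electronic energy above the reactant at its lowest located minimum in the gas phase comes to 33.2 kcal/mol at B3LYP-D3(BJ)/def2-SVP, 29.1 kcal/mol at B3LYP-D3(BJ)/def2-TZVP, 33.2 kcal/mol at M06-2X/def2-TZVP, 32.0 kcal/mol at ωB97M-V/def2-TZVP, 33.4 kcal/mol at ωB97X-D/6-311+G(d,p) and 38.3 kcal/mol at ωB97X-D/def2-SVP.

And what separates the two sides of the equation? The calculation puts the step at a reaction energy of 29.2 kcal/mol in electronic energy between the separate, relaxed molecules of the two sides at B3LYP-D3(BJ)/def2-SVP in the gas phase. Next in the sequence stands a reaction energy of 22.2 kcal/mol in electronic energy between the separate, relaxed molecules of the two sides at B3LYP-D3(BJ)/def2-TZVP//B3LYP-D3(BJ)/def2-SVP in the gas phase. Then comes a reaction energy of 22.1 kcal/mol in electronic energy between the separate, relaxed molecules of the two sides at M06-2X/def2-TZVP//B3LYP-D3(BJ)/def2-SVP in the gas phase. The fourth value is a reaction energy of 21.3 kcal/mol in electronic energy between the separate, relaxed molecules of the two sides at ωB97M-V/def2-TZVP//B3LYP-D3(BJ)/def2-SVP in the gas phase. The fifth is a reaction energy of 22.6 kcal/mol in electronic energy between the separate, relaxed molecules of the two sides at ωB97X-D/6-311+G(d,p)//B3LYP-D3(BJ)/def2-SVP in the gas phase. The sequence closes with a reaction energy of 29.9 kcal/mol in electronic energy between the separate, relaxed molecules of the two sides at ωB97X-D/def2-SVP//B3LYP-D3(BJ)/def2-SVP in the gas phase.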